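The question is which bonds change when a cyano-bearing ring opens to a chain, and what barrier that step carries. The reaction as drawn is `C[N:7]1CC[CH:2]([C:8]#N)[CH2:1]1>>C[N:7](CC[CH:2]=[CH2:1])[C:8]#N`, with a methyl group on N7, a cyano group on C2, and the methylene C1 between those two atoms. In this step a carbon-nitrogen bond forms, a carbon-carbon bond breaks, a carbon-nitrogen bond breaks and a carbon-carbon single bond becomes a double bond; the steps of its class, steps that start from one molecule, taken from two public data sets and computed anew, all share this pattern of bonds between the same elements. In the steps of one class the same bonds change and the same ones share an atom; the members have at most 10 non-hydrogen atoms. The reactant is a saturated five-membered ring of one nitrogen and four carbons. N7 is bonded to C1 and to a methylene that leads through a second methylene to C2. C2 carries one hydrogen, and its cyano carbon C8 is triple-bonded to a nitrogen. N7-C8 forms, which places the cyano group on the ring nitrogen. C2-C8 breaks. N7-C1 breaks and the ring is lost. C2-C1 rises to a double bond. At the saddle point the reacting atoms N7, C8, C2 and C1 form a ring of four atoms. The product is an open chain with a terminal double bond: C1 is a methylene end, C2 bears one hydrogen, and N7 bears the methyl group, the cyano group and the chain. B3LYP-D3(BJ)/def2-SVP, gas phase, for energies, geometries and harmonic frequencies alike; in this class one molecule passes through the saddle point, and both barriers count from the minimum at the reactant end of the path. To the electronic barrier is added the change in zero-point energy, the energy that a molecule's vibrations keep even at absolute zero. This step's barrier is 85.8 kcal/mol in electronic energy and 83.3 kcal/mol with zero-point energy: a correction of -2.5 kcal/mol. Among 387 steps of this class the correction runs from -3.4 kcal/mol to -1.6 kcal/mol in four cases of five, with -2.6 kcal/mol as its median; the step told here lies inside that range. To estimate a further step of this class, take 2.6 kcal/mol off its electronic barrier and expect to be within 1.0 kcal/mol, as for at least four in five counted steps. 85.8 kcal/mol less 2.6 kcal/mol leaves 83.2 kcal/mol; computed: 83.3 kcal/mol; the gap, 0.1 kcal/mol, lies inside the margin.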